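Start with the groups as drawn. In methylketene, `C[CH:7]=[C:5]=O`, C7 carries a methyl group and one hydrogen. C7 is double-bonded to C5, and C5 is double-bonded to an oxygen at the end of the chain. That oxygen has no label of its own, and it stays on C5 from start to finish. In chloroketene, `ClC=[C:2]=[O:6]`, one carbon bears the chlorine and one hydrogen. This carbon has no label either; it is double-bonded to C2, and C2 is double-bonded to O6. So the methyl group sits directly on a reacting atom, C7, while the chlorine sits one atom away from a reacting atom, C2. C5 and C2 each have two double bonds and carry no group of their own.

The whole change reads `C[CH:7]=[C:5]=O.ClC=[C:2]=[O:6]>>C[C@H:7]1[C:5](=O)[O:6]/[C:2]1=C\Cl`. Between the two molecules the new bond C7-C2 forms, the new bond C5-O6 forms, C7-C5 drops to a single bond, and C2-O6 drops to a single bond. Nothing leaves: the product holds every atom of both molecules.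

That product is `C[C@H:7]1[C:5](=O)[O:6]/[C:2]1=C\Cl`. It has a four-membered ring. Going round it, the ring runs from C7 to C5, on to O6, on to C2 and back to C7. The methyl group and the hydrogen stay on C7, which now has four different groups around it and is drawn with one definite handedness. C5 keeps its oxygen as a ring carbonyl. C2 now sits between O6 and C7, and it keeps its double bond to the chlorine-bearing carbon, which lies outside the ring. The chlorine and its hydrogen stay on that outer carbon.

A card of this reaction's class is counted over 47 reactions that we have computed ourselves, each with a path that joins its two ends; each is, as drawn, a [2+2] cycloaddition of two ketenes to a 4-alkylidene beta-lactone (the diketene type); all of them pair two ketenes with at most one group each, and have a halogen as their varied group. A barrier counts from the separated molecules; all energies are electronic, at ωB97M-V/def2-TZVP//B3LYP-D3(BJ)/def2-SVP in the gas phase. The card's barriers have a median of 13.7 kcal/mol; eight of ten lie between 9.3 kcal/mol and 18.6 kcal/mol. As an estimate for a member left out, the median of the others has a mean absolute error of 2.9 kcal/mol; for 40% of the members it lies within two kcal/mol. The card's estimate for this reaction, made without it, comes to 13.8 kcal/mol. Computed for this reaction itself, the barrier is 11.4 kcal/mol. Among the card's barriers this one lies inside the span that holds eight of ten. At 2.4 kcal/mol too high, the estimate's miss is about as large as the card's mean error of 2.9 kcal/mol. At the saddle point, C7-C2: between 1.64 Å and 1.92 Å in eight of ten of the card's reactions, 1.79 Å by the card's estimate, 1.67 Å in the calculation; C5-O6: between 2.35 Å and 2.60 Å in eight of ten of the card's reactions, 2.44 Å by the card's estimate, 2.45 Å in the calculation. Judged by how far the bond changes have come, the transition state is central.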